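`COC(=O)C[NH2+:3][BH3-:5].CCC[CH:1]=[O:6]`

Let me look at the groups before anything else. All four members share one reductant: `[BH3-:5][NH2+:3]CC(=O)OC`. Its nitrogen N3 carries H3 and a methylene that leads to a methyl ester. Its boron B5 carries H5. N3 bears a formal plus charge and B5 a formal minus charge.

The partner is an aldehyde in every member. C1 is its carbonyl carbon and O6 its carbonyl oxygen. The group on C1 is what varies, so I read that group at the atom joined to C1.

In the propyl member the aldehyde is `CCC[CH:1]=[O:6]`. The carbon joined to C1 is a plain methylene, bonded to carbon and hydrogen. In the 1,3-dioxolan-2-yl member it is `[O:6]=[CH:1]C1OCCO1`. Here the carbon joined to C1 is a ring carbon that carries two oxygens. In the acetoxymethyl member it is `CC(=O)OC[CH:1]=[O:6]`. Now the carbon joined to C1 is a methylene that carries the ester oxygen. In the oxazol-2-yl member it is `[O:6]=[CH:1]c1ncco1`. The carbon joined to C1 is a ring carbon set between a ring nitrogen and a ring oxygen.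

I sort them by that neighbouring carbon. Propyl has no heteroatom on it, acetoxymethyl has one, and the 1,3-dioxolan-2-yl and oxazol-2-yl members have two.

Now the event itself, drawn for the propyl member: `COC(=O)C[NH2+:3][BH3-:5].CCC[CH:1]=[O:6]>>COC(=O)C[NH:3][BH2:5].CCC[CH2:1][OH:6]`. H5 leaves B5 and goes to C1. H3 leaves N3 and goes to O6. Two bonds form, H5-C1 and H3-O6. Two break, B5-H5 and H3-N3. C1-O6 drops to a single bond. All four members make and break these same bonds.

Next, a forecast made from the structures alone. The forecaster reasoned that the electrophilicity of C1 would set the ranking. The forecaster expected that the propyl member would sit highest, with its alkyl group feeding density into the carbonyl. The forecaster argued that the ester oxygen of the acetoxymethyl member would bring the barrier down, weakened by the intervening methylene. The forecaster judged that the two acetal oxygens of the 1,3-dioxolan-2-yl member should pull harder and put it lower still. The forecaster expected that the oxazol-2-yl ring would pull hardest and place that member lowest, with the lost conjugation outweighed.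

I need energies now. Unless something else is named, an energy here is an electronic energy at ωB97M-V/def2-TZVP on geometries from B3LYP-D3(BJ)/def2-SVP in the gas phase and a barrier is counted from the separated molecules.

The barriers come next. The blind forecast that the barriers would rise in the order the oxazol-2-yl member, the 1,3-dioxolan-2-yl member, the acetoxymethyl member and the propyl member does not hold: in rising order of the barrier in electronic energy above the separated molecules at ωB97M-V/def2-TZVP//B3LYP-D3(BJ)/def2-SVP in the gas phase: the 1,3-dioxolan-2-yl member, -0.9 kcal/mol; the acetoxymethyl member, 4.0 kcal/mol, and the oxazol-2-yl member, 4.7 kcal/mol, about the same; the propyl member, 6.0 kcal/mol. The series spans a range of 6.9 kcal/mol between the lowest and the highest value of the barrier in electronic energy above the separated molecules at ωB97M-V/def2-TZVP//B3LYP-D3(BJ)/def2-SVP in the gas phase in the series.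

I take one quantity at a time, beginning with the reaction energy. In the calculation, in rising order of the reaction energy in electronic energy between the separate, relaxed molecules of the two sides at ωB97M-V/def2-TZVP//B3LYP-D3(BJ)/def2-SVP in the gas phase: the 1,3-dioxolan-2-yl member, -27.8 kcal/mol; the acetoxymethyl member, -24.3 kcal/mol, and the oxazol-2-yl member, -24.3 kcal/mol, about the same; the propyl member, -20.0 kcal/mol. Does the reaction energy go along with the barrier here?

Among the four members, in every pair that differs in both, the lower barrier in electronic energy above the separated molecules at ωB97M-V/def2-TZVP//B3LYP-D3(BJ)/def2-SVP in the gas phase goes with the lower reaction energy between the separate, relaxed molecules of the two sides.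

I go to the transition state and pick H3-O6 as the distance to watch. In the optimised structures, in rising order of the length of H3-O6 at the transition state: the propyl member, 1.33 Å; the oxazol-2-yl member, 1.37 Å, and the acetoxymethyl member, 1.38 Å, about the same; the 1,3-dioxolan-2-yl member, 1.42 Å. Does the H3-O6 distance go along with the barrier here?

Among the four members, in every pair that differs in both, the lower barrier in electronic energy above the separated molecules at ωB97M-V/def2-TZVP//B3LYP-D3(BJ)/def2-SVP in the gas phase goes with the longer H3-O6 distance at the transition state.

Next come the bonds themselves. Bond orders are Wiberg bond orders in the IAO basis, at B3LYP-D3(BJ)/def2-SVP. The transition state is early in all four members.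

I start with the 1,3-dioxolan-2-yl member. Its optimised structure has an H3-N3 distance of 1.12 Å at the transition state of the 1,3-dioxolan-2-yl member and a B5-H5 distance of 1.37 Å. H3-O6 has made 26% of its change in bond order, and B5-H5 has made 46% of its change in bond order. At the transition state of the 1,3-dioxolan-2-yl member, B5-H5 is further along than H3-O6.

The propyl member is my next stop. Its structure has an H3-N3 distance of 1.16 Å at the transition state of the propyl member and a B5-H5 distance of 1.37 Å. H5-C1 has made 45% of its change in bond order, and B5-H5 has made 47% of its change in bond order. B5-H5 and H5-C1 are about equally far along at the transition state of the propyl member.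

Then the oxazol-2-yl member, where I check the two bonds to H3. H3-O6 has made 32% of its change in bond order at the transition state of the oxazol-2-yl member, and H3-N3 has made 31% of its change in bond order. H3-O6 and H3-N3 are about equally far along at the transition state of the oxazol-2-yl member.

I finish with the acetoxymethyl member and the bonds to H5. H5-C1 has made 48% of its change in bond order at the transition state of the acetoxymethyl member, and B5-H5 has made 50% of its change in bond order. At the transition state of the acetoxymethyl member, B5-H5 and H5-C1 are about equally far along.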